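`C[N:1]([SiH3:2])[C:8](OCC#N)=[O:5]`

N1 carries a methyl group and a silyl group, whose silicon is Si2, and it is also bonded to the carbonyl carbon C8. C8 thus has three neighbours that are heteroatoms: N1, the carbonyl oxygen O5 and a second oxygen. That second oxygen leads through a methylene group to a cyano group. The reaction as drawn is `C[N:1]([SiH3:2])[C:8](OCC#N)=[O:5]>>C/[N:1]=[C:8](\OCC#N)[O:5][SiH3:2]`. As drawn, from left to right, this step is a 1,3-shift of a silyl group from nitrogen to oxygen. On the right of the arrow, Si2 is bonded to O5, N1 keeps its methyl group, and C8 keeps the second oxygen with its chain. Nothing leaves and nothing comes in: both sides hold the same atoms. At silicon, Si2-N1 breaks and Si2-O5 forms. In the same step, C8-O5 drops to a single bond and N1-C8 rises to a double bond.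

From these structures alone, one would expect a single cyclic arrangement in which Si2 bridges N1 and O5. The forecaster reasoned that silicon would readily accept a fifth ligand, so O5 should begin to bind Si2 before Si2-N1 had given much ground. The forecaster judged the two ends to be close in energy, and it expected a central transition state. It reasoned that silicon's tolerance of a fifth ligand would partly offset the cost of the cyclic arrangement, which would keep the barrier in check. The forecaster thought that one cyclic transition state with no intermediate would give a path in one stage.

For the numbers that come next, the level is B3LYP-D3(BJ)/def2-SVP in the gas phase and the energies are given in electronic energy, unless something else is named; a barrier is counted from the minimum at the reactant end of the path. On the bonds, by bond order is meant the Wiberg bond order in the IAO basis, by charge the IAO charge.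

The atom to watch is Si2, with its two contacts Si2-O5 and Si2-N1. 50% into the stretch of the path in which the bonds change, the electronic energy at B3LYP-D3(BJ)/def2-SVP in the gas phase stands at 21.6 kcal/mol above the minimum at the reactant end of the path; Si2-O5 is 1.95 Å long (bond order 0.43), Si2-N1 is 2.04 Å long (0.45). Where does the transition state lie? The transition state comes at 51% of the stretch of the path in which the bonds change. The blind forecast that the transition state would be central holds: judged by how far the bond changes have come, the transition state is central.

How high is the climb? The calculation gives a barrier of 21.6 kcal/mol in electronic energy above the minimum at the reactant end of the path at B3LYP-D3(BJ)/def2-SVP in the gas phase. Beside it stands a barrier of 19.5 kcal/mol in electronic energy above the minimum at the reactant end of the path at ωB97M-V/def2-TZVP//B3LYP-D3(BJ)/def2-SVP in the gas phase. The blind forecast of 24.0 kcal/mol for the barrier in electronic energy above the minimum at the reactant end of the path at B3LYP-D3(BJ)/def2-SVP in the gas phase was 2.4 kcal/mol too high.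

Do Si2-O5 and Si2-N1 change together or one after the other? Si2-O5 reaches half of its change at 45% of the stretch of the path in which the bonds change. Si2-N1 reaches half of its change at 51% of that stretch. For the sequence at Si2, the blind forecast that Si2-O5 would change before Si2-N1 along the path has the numbers leaning in its favour: they put Si2-O5 ahead, though not by enough on every measure for a firm call.

Then look again at Si2-O5 and Si2-N1. 76% into the stretch of the path in which the bonds change, the electronic energy at B3LYP-D3(BJ)/def2-SVP in the gas phase stands at 17.8 kcal/mol above the minimum at the reactant end of the path; Si2-O5 is 1.79 Å long (bond order 0.61), Si2-N1 is 2.31 Å long (0.22). At 76% of that stretch the path is not yet at its end: the energy there lies 4.8 kcal/mol above the minimum at the product end of the path. The step as a whole carries a 13.0 kcal/mol reaction energy in electronic energy between the minima at the two ends of the path at B3LYP-D3(BJ)/def2-SVP in the gas phase. At this level, the two ends lie further apart in energy than the forecaster had judged. The blind forecast that the path would run in one stage holds: the path runs in one stage.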